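Take the reaction as drawn, `[H]/N=C1/[C-:4](C)[CH2:2][N+:9]1=[CH2:5]>>[H]/N=C(/[C:4](C)=[CH2:2])[N:9]=[CH2:5]`, and look at what sits on the reacting atoms: C4 carries a methyl group, C2 and C5 are each a methylene carbon, and N9 holds C5 by a double bond. The steps of one class all share one pattern of changing bonds between the same elements; in this step a carbon-nitrogen bond breaks and a carbon-carbon single bond becomes a double bond; the members are steps that start from one molecule, taken from a public data set and computed anew. The class takes in which changing bonds share an atom and leaves out all else in a structure; in size the members go up to 10 non-hydrogen atoms. What is the reactant, then? It is a four-membered ring made up of C4, C2, N9 and one further, unlabelled carbon that joins N9 to C4. That carbon bears an exocyclic imine group, and the imine nitrogen carries a hydrogen. Where are the formal charges? The negative one stands on C4, right next to the imine carbon, and the positive one stands on N9, which gives a neutral molecule with two opposite charges in its ring. Which bond goes? C2-N9 breaks and the ring opens. C4-C2 rises to a double bond. What do you get? You get an open chain with no formal charge: C4 bears its methyl group and a double bond to the terminal methylene C2, and N9, with two neighbours, links the imine carbon to C5. Both barriers are electronic energies in the gas phase, counted from the minimum at the reactant end of the path, on geometries from B3LYP-D3(BJ)/def2-SVP. 15.4 kcal/mol at M06-2X/def2-TZVP, 14.3 kcal/mol at ωB97M-V/def2-TZVP: this step's barrier moves by -1.1 kcal/mol between the two. Of its class 87 steps are computed alike: for them that move has a median of -0.9 kcal/mol, and eight of ten lie between -1.5 kcal/mol and -0.3 kcal/mol: this step lies inside that span. What carries over to a next step computed alike is the barrier at M06-2X/def2-TZVP plus the class's median, with an allowance of 0.6 kcal/mol, as an estimate of the barrier at ωB97M-V/def2-TZVP: of the steps counted, eight of ten or more bear that out. With nothing added this step's barriers at M06-2X/def2-TZVP and at ωB97M-V/def2-TZVP lie 1.1 kcal/mol apart; once the median is added the distance is 0.2 kcal/mol (the sum: 14.5 kcal/mol): within the allowance. This step belongs to the 87 steps counted.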